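The ring in which the bonds change has five atoms at the saddle point, and the drawn reaction names them: `[N-:2]=[N+:3]=[O:4].C[C:7]#[C:5]c1ccccc1Cl>>C[c:7]1[o:4][n:3][n:2][c:5]1-c1ccccc1Cl`. The step drawn here, read from left to right, is a 1,3-dipolar cycloaddition of nitrous oxide to an alkyne. On the left stand two separate molecules: the chain N2, N3, O4 and the alkyne with C5 and C7 at its triple bond. C7 carries the methyl group and C5 carries the chlorophenyl ring. On the right, O4-C7 is a new bond and N2-C5 is a new bond. The product holds a five-membered ring of C7, O4, N3, N2 and C5.

What has to be known before anyone quotes a barrier for this step? Where the structures come from, to begin with. The saddle point and the minima on both sides were optimised at B3LYP-D3(BJ)/def2-SVP, and each further level here is a single point on those structures. Two questions stay open. How high is the barrier at the level of the geometry? And how far does that number differ at other levels?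

The setting, unless another is named: electronic energy, B3LYP-D3(BJ)/def2-SVP, the gas phase, with a barrier measured from the separated molecules.

Start at the geometry's own level. The calculation finds a barrier of 25.6 kcal/mol in electronic energy above the separated molecules at B3LYP-D3(BJ)/def2-SVP in the gas phase. What about the two sides of the reaction? Between them lies a reaction energy of -43.5 kcal/mol in electronic energy between the separate, relaxed molecules of the two sides at B3LYP-D3(BJ)/def2-SVP in the gas phase.

A sceptic now changes one thing at a time, and the functional comes up for inspection ahead of the basis set. What does the level with the same basis set and the other functional give? Its single point yields a barrier of 31.0 kcal/mol in electronic energy above the separated molecules at B3LYP/def2-SVP//B3LYP-D3(BJ)/def2-SVP in the gas phase. For the two sides, the same level gives a reaction energy of -37.4 kcal/mol in electronic energy between the separate, relaxed molecules of the two sides at B3LYP/def2-SVP//B3LYP-D3(BJ)/def2-SVP in the gas phase. How large is the shift? Set against B3LYP-D3(BJ)/def2-SVP, B3LYP/def2-SVP//B3LYP-D3(BJ)/def2-SVP raises the barrier, counted from the separated molecules, by 5.4 kcal/mol; both barriers are in electronic energy in the gas phase.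

Now the functional stays and the basis set changes. What comes out with the next basis set? The computed value is a barrier of 23.8 kcal/mol in electronic energy above the separated molecules at B3LYP-D3(BJ)/6-31G(d)//B3LYP-D3(BJ)/def2-SVP in the gas phase. The two sides are separated by a reaction energy of -47.1 kcal/mol in electronic energy between the separate, relaxed molecules of the two sides at B3LYP-D3(BJ)/6-31G(d)//B3LYP-D3(BJ)/def2-SVP in the gas phase. Against the starting level, what is the difference? Set against B3LYP-D3(BJ)/def2-SVP, B3LYP-D3(BJ)/6-31G(d)//B3LYP-D3(BJ)/def2-SVP lowers the barrier, counted from the separated molecules, by 1.8 kcal/mol; both barriers are in electronic energy in the gas phase.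

One basis set remains to be checked, and the same three questions go to it. Its single point brings a barrier of 28.5 kcal/mol in electronic energy above the separated molecules at B3LYP-D3(BJ)/def2-TZVP//B3LYP-D3(BJ)/def2-SVP in the gas phase. For the reaction, the calculation has a reaction energy of -37.6 kcal/mol in electronic energy between the separate, relaxed molecules of the two sides at B3LYP-D3(BJ)/def2-TZVP//B3LYP-D3(BJ)/def2-SVP in the gas phase. And the shift? Set against B3LYP-D3(BJ)/def2-SVP, B3LYP-D3(BJ)/def2-TZVP//B3LYP-D3(BJ)/def2-SVP raises the barrier, counted from the separated molecules, by 2.9 kcal/mol; both barriers are in electronic energy in the gas phase.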